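Notes to self on the fragmentation of `[H]/N=C(/N)C(=O)OC=C`. What the forecaster could see: the drawn structures, the list of bonds that change, the method and the medium. What it could not see: any energy, any length, any bond order.

The labelled reaction is `C=[CH:2][O:6][C:4](=O)/[C:1](N)=[N:5]\[H]>>O=[C:4]=[O:6].N[C:1]#[N:5].C=[CH2:2]`. Reading it off the drawing: H5 sits on the imine nitrogen N5, and N5 is doubly bonded to C1, which also carries the amino group. C1 is joined to the carboxyl carbon C4, C4 to the ester oxygen O6, and O6 to the vinyl carbon C2. The products are `O=[C:4]=[O:6]`, `[N:5]#[C:1]N` and `C=[CH2:2]`. To get there, C2-H5 forms, while N5-H5 breaks, C4-C1 breaks and C2-O6 breaks. The reacting atoms H5, N5, C1, C4, O6 and C2 make a ring of six atoms at the transition state.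

Now the reasoning from the structures alone. The forecaster pictured a single cyclic hand-over of H5 from N5 to C2 with both heavy-atom bonds letting go in the same event. The forecaster reasoned that reorganising several bonds at once should cost energy, but that a cyclic six-electron array and a strongly energy-releasing step should pull the barrier down. The forecaster thought the amino group would ease the stretching of C4-C1 and that the carboxyl fragment would leave readily once its link to C2 weakened. For the geometry it expected the hydrogen to be roughly midway between N5 and C2, and it expected the bond from C2 to O6 to be considerably lengthened. Weighing the energy release against the degree of stretching, the forecaster concluded that the saddle point should lie near the middle of the path.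

On to the optimised structures, geometry before energy. The N-H bond comes up for inspection with N5-H5 measuring 1.02 Å at the reactant end of the path, and the saddle point has N5-H5 measuring 1.19 Å at the transition state. For this length, the forecast of 1.30 Å for N5-H5 came out 0.11 Å too long, which counts as a hit. On the receiving side of the hydrogen transfer the calculation has C2-H5 measuring 1.32 Å.

Next, the ester linkage. The starting minimum shows C2-O6 measuring 1.38 Å at the reactant end of the path, and the saddle point shows C2-O6 measuring 2.25 Å at the transition state. The forecast of 2.00 Å for C2-O6 came out 0.25 Å too short. The carbon-carbon bond is found with C4-C1 measuring 1.73 Å.

How far has each bond come? A convention is needed for that: bond orders are Wiberg bond orders in the IAO basis and charges are IAO charges, at B3LYP-D3(BJ)/def2-SVP. On that scale C2-O6 has covered 79% of the way to its product bond order at the transition state, and C4-C1 has covered 31% of the way to its product bond order. For the hydrogen, N5-H5 has covered 42% of the way to its product bond order, and C2-H5 has covered 41% of the way to its product bond order. As for the sequence, along the path C2-O6 changes before C2-H5, and along the path C4-C1 lags behind C2-O6. The overall figure: on average the four forming and breaking bonds stand at 48% of their change in bond order at the transition state. Concerning where the saddle point sits, the blind forecast that the transition state would be central holds: the saddle point is central.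

The motion at the top is worth noting too. The saddle point carries a single imaginary frequency of 614i cm-1. Within that mode C2-H5 makes up 45% of the stretching of the four forming and breaking bonds in the imaginary mode, and C2-O6 makes up 4% of the stretching of the four forming and breaking bonds in the imaginary mode.

Last, the energies. Convention for these notes: barriers are counted from the minimum at the reactant end of the path; unless something else is named they are given in electronic energy, in the gas phase, at ωB97M-V/def2-TZVP//B3LYP-D3(BJ)/def2-SVP. From end to end the computed path has a -8.6 kcal/mol reaction energy in electronic energy between the minima at the two ends of the path at ωB97M-V/def2-TZVP//B3LYP-D3(BJ)/def2-SVP in the gas phase. The climb to the saddle point comes out as a barrier of 81.9 kcal/mol in electronic energy above the minimum at the reactant end of the path at ωB97M-V/def2-TZVP//B3LYP-D3(BJ)/def2-SVP in the gas phase. Set against that number, the blind forecast of 34.0 kcal/mol for the barrier in electronic energy above the minimum at the reactant end of the path at ωB97M-V/def2-TZVP//B3LYP-D3(BJ)/def2-SVP in the gas phase came out 47.9 kcal/mol too low.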